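`[H]/[O+]=[N:1]\[N:2](C(C)(C)C)[O-:3].[H][H]`

Let us put the bonds on the board: O3-Ha forms, N1-Hb forms, and Ha-Hb breaks. The two partners are `[H]/[O+]=[N:1]\[N:2](C(C)(C)C)[O-:3]` and dihydrogen, `[H][H]`, and what comes out is `CC(C)(C)[N:2]([OH:3])[NH:1]O`.

We read the drawing. N1 is joined to N2, N2 carries the tert-butyl group and the negatively charged O3, and N1 is double-bonded to a protonated, positively charged oxygen. Ha goes to O3 and Hb goes to N1, all in the same step. In the product both formal charges are gone, and each nitrogen bears a hydroxyl group. At the saddle point the reacting atoms form a ring of five atoms: N1, N2, O3, Ha and Hb.

The geometries come from B3LYP-D3(BJ)/def2-SVP in the gas phase, and every other level is a single point on those structures. How high does the saddle point lie above the two free molecules? And how does that number look at each of the other levels we have?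

Our convention for the energies is this: barriers are counted from the separated molecules; unless something else is named they are given in electronic energy, in the gas phase, at B3LYP-D3(BJ)/def2-SVP. At the geometry's own level we write down a barrier of 46.4 kcal/mol in electronic energy above the separated molecules at B3LYP-D3(BJ)/def2-SVP in the gas phase. With the dispersion term taken off, the calculation gives a barrier of 49.6 kcal/mol in electronic energy above the separated molecules at B3LYP/def2-SVP//B3LYP-D3(BJ)/def2-SVP in the gas phase. Next on the board stands a barrier of 48.7 kcal/mol in electronic energy above the separated molecules at ωB97M-V/def2-TZVP//B3LYP-D3(BJ)/def2-SVP in the gas phase.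

Now the differences against the geometry's own level, in the same order. For the dispersion term, at B3LYP-D3(BJ)/def2-SVP, in electronic energy, the D3(BJ) dispersion term lowers the barrier, counted from the separated molecules, by 3.2 kcal/mol. For the remaining level, in electronic energy in the gas phase, the change from B3LYP-D3(BJ)/def2-SVP to ωB97M-V/def2-TZVP//B3LYP-D3(BJ)/def2-SVP raises the barrier, counted from the separated molecules, by 2.3 kcal/mol.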